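The problem as it is set: for the rearrangement `N#[C:1][O:3][CH:8]1N[N:2]1N>>N#[C:1][N:2](N)N[CH:8]=[O:3]`, how high is the barrier, and what are the distances N2-C8, C1-O3 and N2-C1 at the transition state? The convention for the answer comes next: what follows is electronic energy at B3LYP-D3/TZVP in the gas phase wherever nothing else is named, with each barrier counted from the reactant as the data set optimised it on its own. The RGD1 data set gives the energies, at B3LYP-D3/TZVP; ours, on the set's geometries, are the bond orders and charges, at B3LYP-D3(BJ)/def2-SVP; the set assigned the saddle point to this reaction with a trained classifier, and it reports no path followed from it at a DFT level. The data set lists this step in the opposite direction: the side told here as the reactant is the one that it lists as the product, and the barrier told here is counted from the data set's own energies of the saddle point and of that side.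

The solution begins with the drawn structures. The reactant `N#[C:1][O:3][CH:8]1N[N:2]1N` holds a three-membered ring made of C8, N2 and a second nitrogen. N2 carries an amino group outside the ring. C8 carries O3, and O3 carries the cyano carbon C1. The product `N#[C:1][N:2](N)N[CH:8]=[O:3]` is an open chain. In it the cyano carbon C1 sits on N2, the second nitrogen joins N2 to C8, and C8 is a formyl carbon. Setting the two pictures side by side gives the list of changes. N2-C8 breaks, which opens the ring. C1-O3 breaks. N2-C1 forms. C8-O3 rises to a double bond. The atoms C1, O3, C8 and N2 are joined in a row in the reactant, so the new bond closes them into a ring of four atoms at the saddle point.

Three questions remain: how high the barrier is, how long the two breaking bonds are at the saddle point, and how close N2 and C1 have come there.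

From the structures alone, the forecaster reasoned that the lone pair on N2 would reach toward the cyano carbon while the bond from that carbon to oxygen lengthens. It reasoned that opening the small ring, making a carbonyl group and placing the cyano group on nitrogen should all push the reaction toward the product. The forecaster thought that the neighbouring nitrogens would help N2 to attack. A tight four-membered arrangement with two bonds breaking at once was expected to cost something, so the forecaster judged that the barrier would be neither small nor large. The forecaster pictured the ring bond as weak from the start, so it expected that bond to be stretched further than the bond from the cyano carbon to oxygen. The latter was expected to be stretched but not broken.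

On the height of the saddle point, the calculation gives a barrier in electronic energy at B3LYP-D3/TZVP in the gas phase (above the reactant as the data set optimised it on its own) that comes to 46.1 kcal/mol. On the barrier: the blind forecast of 28.0 kcal/mol for the barrier in electronic energy at B3LYP-D3/TZVP in the gas phase (above the reactant as the data set optimised it on its own) lies 18.1 kcal/mol under the calculated value. For the balance between the two sides the calculation gives a -42.5 kcal/mol reaction energy in electronic energy at B3LYP-D3/TZVP in the gas phase (between the molecules of the two sides, each as the data set optimised it on its own). The back reaction faces an 88.7 kcal/mol reverse barrier in electronic energy at B3LYP-D3/TZVP in the gas phase (above the product as the data set optimised it on its own).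

Now the geometry. The calculated saddle point shows N2-C8 at 1.47 Å and C1-O3 at 1.63 Å and N2-C1 at 1.58 Å at the transition state. On the ring bond: the forecast of 1.95 Å for N2-C8 is 0.48 Å longer than the calculated value. On the bond from the cyano carbon to oxygen: the forecast of 1.85 Å for C1-O3 is 0.22 Å longer than the calculated value.

The distances leave open how much bonding each contact carries, and that takes bond orders: bond orders are Wiberg bond orders in the IAO basis and charges are IAO charges, at B3LYP-D3(BJ)/def2-SVP on the data set's geometries. For the two breaking bonds the calculation finds that the bond order of N2-C8 at the transition state, 0.83, is larger than that of C1-O3, 0.61. Each bond's share of its change between reactant and product can be given as well: N2-C8 stands at 13% of its change in bond order at the transition state, and C1-O3 stands at 47% of its change in bond order. For the new bond, N2-C1 stands at 60% of its change in bond order. Comparing the ring bond with the other two: at the transition state, N2-C8 is less advanced than C1-O3, and N2-C1 is further along than N2-C8 at the transition state. The bond that becomes the carbonyl appears in the calculation as C8-O3 with a bond order of 1.11 at the transition state. As to where the saddle point stands between the two sides, on average the three forming and breaking bonds stand at 40% of their change in bond order, and the transition state is central.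

Answer: a barrier of 46.1 kcal/mol in electronic energy at B3LYP-D3/TZVP in the gas phase (above the reactant as the data set optimised it on its own); N2-C8 at 1.47 Å and C1-O3 at 1.63 Å and N2-C1 at 1.58 Å at the transition state.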